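The bonds to be made in `COC[C:2]#[N+:9][S-:4].CN(C)C(=O)[C:3]#[N:6]>>COC[c:2]1[n:9][s:4][c:3](C(=O)N(C)C)[n:6]1` are C2-N6 and S4-C3, and no bond is broken outright. As drawn, from left to right, this step is a 1,3-dipolar cycloaddition of a nitrile sulfide to a cyano group. Partner A is `COC[C:2]#[N+:9][S-:4]`, which bears C2, S4 and N9, and partner B is `CN(C)C(=O)[C:3]#[N:6]`, which bears C3 and N6. N9 sits between C2 and S4 in partner A. C2-N9 and N6-C3 are drawn as triple bonds on the left and stand in the new ring on the right. The drawn product holds a five-membered ring. A methoxymethyl group stands on C2, and a dimethylamide group stands on C3.

How long are the two new contacts at the saddle point? The optimised structure has C2-N6 at 2.04 Å and S4-C3 at 2.61 Å at the transition state and a single imaginary frequency of 343i cm-1. In the ring, the path ends with a C2-N6 distance of 1.37 Å at the product end of the path and an S4-C3 distance of 1.74 Å. Bond orders are Wiberg bond orders in the IAO basis and charges are IAO charges, at B3LYP-D3(BJ)/def2-SVP. How far has each new bond come in these terms? C2-N6 has made 25% of its change in bond order at the transition state, and S4-C3 has made 21% of its change in bond order. C2-N6 and S4-C3 are about equally far along at the transition state. The saddle point is early, and the path has a single stage. And the two drawn triple bonds? The saddle point has C2-N9 with a bond order of 2.21 at the transition state and N6-C3 with a bond order of 2.55.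

Which partner gives electrons, and across which orbital gap? Partner A has given up 0.10 e of charge at the transition state, and partner B has taken up 0.10 e of charge at the transition state. The gap from the HOMO of partner A to the LUMO of partner B at B3LYP-D3(BJ)/def2-SVP, 4.4 eV, is smaller than the gap from the HOMO of partner B to the LUMO of partner A at B3LYP-D3(BJ)/def2-SVP, 6.7 eV.

Energies come next, and unless something else is named, an energy here is an electronic energy with zero-point energy at ωB97M-V/def2-TZVP on geometries from B3LYP-D3(BJ)/def2-SVP in the gas phase and a barrier is counted from the complex of the two partners. What does it cost, in electronic energy, to bend each partner into shape? The electronic distortion energy of partner A at B3LYP-D3(BJ)/def2-SVP in the gas phase, 16.2 kcal/mol, is larger than that of partner B, 4.1 kcal/mol. Against that cost stands an electronic interaction energy of -20.6 kcal/mol between the two distorted partners at the transition state at B3LYP-D3(BJ)/def2-SVP in the gas phase. How high is the barrier? The calculation gives a barrier of 13.5 kcal/mol above the complex of the two partners, in electronic energy with zero-point energy at ωB97M-V/def2-TZVP//B3LYP-D3(BJ)/def2-SVP in the gas phase. Where does the step end? It ends with a -47.4 kcal/mol reaction energy between the minima at the two ends of the path, in electronic energy with zero-point energy at ωB97M-V/def2-TZVP//B3LYP-D3(BJ)/def2-SVP in the gas phase.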